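`C[Si](C)(C)[C@H:4]1[CH:5]=[CH:8][O:2]1`

A trimethylsilyl group and one hydrogen sit on C4, the stereocentre of the ring, one hydrogen sits on each of C5 and C8, and O2 bears no substituent: `C[Si](C)(C)[C@H:4]1[CH:5]=[CH:8][O:2]1>>C[Si](C)(C)/[CH:4]=[CH:5]\[CH:8]=[O:2]`. The step drawn here, read from left to right, is a four-electron ring opening of a 2H-oxete. The reactant is a four-membered cyclic enol ether, its ring made up of O2, C4, C5 and C8, with the double bond between C5 and C8. The product is an open-chain unsaturated aldehyde that is also a vinylsilane. The O2-C4 bond breaks, and this opens the ring. The O2-C8 bond rises to a double bond, the carbonyl group of the aldehyde. The C5-C4 bond rises to a double bond, and the C8-C5 bond drops to a single bond. The product is drawn with the trimethylsilyl group and C8 cis across the new C5-C4 double bond, and the stereocentre at C4 of the reactant is gone. The geometries, the harmonic frequencies and the energies all come from one level, B3LYP-D3(BJ)/def2-SVP in the gas phase; a reaction energy here is the product side's energy less the reactant side's, taken between the reactant and the product, each at its lowest located minimum; throughout this class one molecule becomes another; each species counts as an ideal gas at 1 atm, 298.15 K. This step's reaction energy: -30.0 kcal/mol in electronic energy, -30.4 kcal/mol in free energy; the correction is -0.4 kcal/mol. The entropy term alone comes to -0.5 kcal/mol: as many molecules leave as entered, and what changes is mostly vibration; beside the entropy term stands +0.1 kcal/mol of zero-point energy and thermal enthalpy. Over all 14,077 computed steps in which one molecule becomes another, whatever their class, none larger than 26 non-hydrogen atoms, the corrections centre on a median of 0.0 kcal/mol, with four in five between -1.7 kcal/mol and +2.8 kcal/mol; a step of an unknown class can go by its electronic reaction energy alone, give or take 2.8 kcal/mol. In this class by itself 319 steps are counted: a median correction of -1.3 kcal/mol, with four in five from -2.0 kcal/mol to -0.7 kcal/mol; this step's own correction lies over that range. With the class known, take 1.3 kcal/mol off a further step's electronic reaction energy to get the one in free energy, with a margin of 0.7 kcal/mol (how far that range reaches from its median); a margin here is on the correction alone, not on the reaction energy's own accuracy. This step by the coarser rule: -30.0 kcal/mol unchanged, against -30.4 kcal/mol from the calculation, a gap of 0.4 kcal/mol, inside that rule's margin of 2.8 kcal/mol. With the class's median instead, -30.0 kcal/mol less 1.3 kcal/mol makes -31.3 kcal/mol, 0.9 kcal/mol away from the computed -30.4 kcal/mol, outside the class's margin of 0.7 kcal/mol; the nearer estimate is the coarser one.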